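Start with the reaction as drawn: `c1ccc([C:8]#[N+:7][CH-:2]/[CH:3]=[CH:6]\[CH3:1])cc1>>c1ccc(/[CH:8]=[N:7]/[CH:2]=[CH:3]\[CH:6]=[CH2:1])cc1`. What sits on the reacting atoms? C8 carries a phenyl ring and is triply bonded to N7, which bears the formal positive charge. Beside N7 stands C2 with the formal negative charge. C2 is joined to C3, and C3 is double-bonded to C6. C6 carries a methyl group, whose carbon is C1, and that methyl group holds H1. Where does H1 end up? On the right-hand side you find it on C8, the carbon that bears the phenyl ring.

As drawn, from left to right, this step is a [1,6] shift of hydrogen from a methyl group, cis to the dipole on the far carbon of the vinyl group, to the nitrile carbon of a C-vinyl nitrile ylide, giving a 2-azatriene.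

You can read the main changes straight off the drawing. H1-C1 breaks and H1-C8 forms. C1-C6 rises to a double bond, C3-C2 rises to a double bond, C6-C3 drops to a single bond, and N7-C8 drops from a triple to a double bond.

Now two questions are open. How high is the barrier of this one saddle point? And what becomes of that number when you keep the structures and change the method for the energy? You can quote several correct numbers for one saddle point, and you must say which one you mean. Let us fix the convention: unless something else is named, barriers are counted from the minimum at the reactant end of the path and given in electronic energy, in the gas phase, at ωB97M-V/def2-TZVP//B3LYP-D3(BJ)/def2-SVP.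

How high, then? The calculation gives this step a barrier that comes to 13.3 kcal/mol above the minimum at the reactant end of the path, in electronic energy at ωB97M-V/def2-TZVP//B3LYP-D3(BJ)/def2-SVP in the gas phase.

Keep the geometries as they are and vary the method. What do you get? The barrier in electronic energy above the minimum at the reactant end of the path in the gas phase, always with the saddle point and the minima on both sides as optimised at B3LYP-D3(BJ)/def2-SVP, comes to 10.5 kcal/mol at B3LYP-D3(BJ)/def2-SVP, 11.9 kcal/mol at B3LYP/6-31G(d), 11.5 kcal/mol at B3LYP-D3(BJ)/def2-TZVP, 11.8 kcal/mol at ωB97X-D/def2-SVP and 13.3 kcal/mol at ωB97M-V/def2-TZVP.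

Now compare with the level of the geometry itself, beginning with the older functional and its basis set. In electronic energy in the gas phase, the change from B3LYP-D3(BJ)/def2-SVP to B3LYP/6-31G(d)//B3LYP-D3(BJ)/def2-SVP raises the barrier, counted from the minimum at the reactant end of the path, by 1.4 kcal/mol. Take the other functional on the small basis set. In electronic energy in the gas phase, the change from B3LYP-D3(BJ)/def2-SVP to ωB97X-D/def2-SVP//B3LYP-D3(BJ)/def2-SVP raises the barrier, counted from the minimum at the reactant end of the path, by 1.3 kcal/mol.

Where does the step lead? It leads to `[CH2:1]=[CH:6]/[CH:3]=[CH:2]\[N:7]=[CH:8]\c1ccccc1`, the structure with the former H1 on C8. The computed step shows a reaction energy that comes to -19.6 kcal/mol between the minima at the two ends of the path, in electronic energy at B3LYP-D3(BJ)/def2-SVP in the gas phase. The calculation ends on a reaction energy that comes to -25.0 kcal/mol between the minima at the two ends of the path, in electronic energy at ωB97M-V/def2-TZVP//B3LYP-D3(BJ)/def2-SVP in the gas phase.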